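For the step `[Cl-:1].C#C[CH2:7][N+:3](C)(C)C>>C#C[CH2:7][Cl:1].C[N:3](C)C`, how does the reaction run along its path from the reactants to the products, how high is its barrier, and where does its transition state lie?

The answer starts with the structures. The left side holds two ions, the anion `[Cl-:1]` and the cation `C#C[CH2:7][N+:3](C)(C)C`. Cl1 is a lone chloride with a formal negative charge and no bond to any atom. C7 is a methylene carbon, bonded to two hydrogens, to the ethynyl group and to N3. N3 bears three methyl groups besides C7 and carries a formal positive charge. The right side holds two neutral molecules. In `C#C[CH2:7][Cl:1]`, Cl1 sits on C7 and the ethynyl group is still in place. In `C[N:3](C)C`, N3 keeps its three methyl groups and has a lone pair where C7 stood. Two bonds change: Cl1-C7 forms and C7-N3 breaks. The carbon-carbon triple bond and the three bonds from nitrogen to the methyl groups stay as drawn.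

As drawn, from left to right, this step is a bimolecular nucleophilic substitution at an onium salt by an anion.

The drawing leaves open the height of the barrier, the place of the transition state on the path and the energy between the two ends. Numbers are needed for these. For the energies that come now, unless something else is named, an energy here is an electronic energy at B3LYP-D3(BJ)/ma-def2-SVP (with p functions on hydrogen) in a conductor-like polarizable continuum model of acetonitrile and a barrier is counted from the complex of the two partners; the geometries were optimised in that medium too. For the bonds, charges are IAO charges and bond orders are Wiberg bond orders in the IAO basis. The path has a single stage.

The two bonds to look at on the climb are Cl1-C7 and C7-N3. 22% of the way along the stretch of the path in which the bonds change, the electronic energy at B3LYP-D3(BJ)/ma-def2-SVP (with p functions on hydrogen) in a conductor-like polarizable continuum model of acetonitrile lies 22.1 kcal/mol above the complex of the two partners; Cl1-C7 measures 2.68 Å (bond order 0.11), C7-N3 measures 1.88 Å (0.67).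

Where does the transition state lie? 66% of the stretch of the path in which the bonds change lies before the transition state. Judged by how far the bond changes have come at the transition state, 65% on average (under 40% early, over 60% late), the transition state is late; the per cent of the stretch says where it lies on the way, which is another measure.

How high is the barrier? The calculation gives a barrier of 35.3 kcal/mol above the complex of the two partners, in electronic energy at B3LYP-D3(BJ)/ma-def2-SVP (with p functions on hydrogen) in a conductor-like polarizable continuum model of acetonitrile. Beside it stands a barrier of 38.9 kcal/mol above the complex of the two partners, in electronic energy at ωB97M-V/def2-TZVP//B3LYP-D3(BJ)/ma-def2-SVP (with p functions on hydrogen) in a conductor-like polarizable continuum model of acetonitrile.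

Beyond the transition state, Cl1 and N3 are again the atoms to watch around C7. 99% of the way along the stretch of the path in which the bonds change, the electronic energy at B3LYP-D3(BJ)/ma-def2-SVP (with p functions on hydrogen) in a conductor-like polarizable continuum model of acetonitrile lies 30.8 kcal/mol above the complex of the two partners; Cl1-C7 measures 1.93 Å (bond order 0.84), C7-N3 measures 2.65 Å (0.05). The path as a whole comes out with a reaction energy of 29.0 kcal/mol between the minima at the two ends of the path, in electronic energy at B3LYP-D3(BJ)/ma-def2-SVP (with p functions on hydrogen) in a conductor-like polarizable continuum model of acetonitrile.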